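`CC(C)(C)OC(=O)[CH:7]=[N+:2]=[N-:5].FC[C:6]#[CH:1]`

How high is the barrier of the step below, and which number does "the barrier" stand for in each kind of energy? In the diazo partner, C7 carries a hydrogen and the tert-butyl ester group, and it is doubly bonded to N2, which leads on to the terminal N5. In the alkyne, C1 carries a hydrogen and C6 carries the fluoromethyl group. The step is drawn as `CC(C)(C)OC(=O)[CH:7]=[N+:2]=[N-:5].FC[C:6]#[CH:1]>>CC(C)(C)OC(=O)[C@H:7]1[N:2]=[N:5][CH:1]=[C:6]1CF`. As drawn, from left to right, this step is a 1,3-dipolar cycloaddition of a diazo compound to an alkyne. Two bonds form, C7-C6 and N5-C1, and a ring of five atoms closes: C7, N2, N5, C1 and C6. C7-N2 drops to a single bond, and C1-C6 drops from a triple to a double bond.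

The forecaster reasoned that the ester group on C7 would make the diazo compound a sluggish nucleophilic partner. The forecaster judged that the fluoromethyl group should activate the alkyne mildly. It thought neither partner would be strongly polarized toward the other, so it expected a barrier typical of an unactivated pairing. The forecaster pictured two pi bonds traded for two new sigma bonds. It expected a strongly exothermic step, but it thought the saturated carbon bearing the ester would limit the gain.

From here on, unless something else is named, an energy here is an electronic energy at ωB97M-V/def2-TZVP on geometries from B3LYP-D3(BJ)/def2-SVP in the gas phase and a barrier is counted from the separated molecules. For this step the calculation gives a barrier of 17.1 kcal/mol above the separated molecules, in electronic energy at ωB97M-V/def2-TZVP//B3LYP-D3(BJ)/def2-SVP in the gas phase. The blind forecast of 20.0 kcal/mol for the barrier in electronic energy above the separated molecules at ωB97M-V/def2-TZVP//B3LYP-D3(BJ)/def2-SVP in the gas phase lies 2.9 kcal/mol over the calculated value.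

Zero-point energy is the vibrational energy that a molecule keeps even in its lowest state. Counting that term, the saddle point comes out with a barrier of 18.0 kcal/mol above the separated molecules, in electronic energy with zero-point energy at ωB97M-V/def2-TZVP//B3LYP-D3(BJ)/def2-SVP in the gas phase. Next in the sequence stands a barrier of 17.6 kcal/mol above the separated molecules, in enthalpy at ωB97M-V/def2-TZVP//B3LYP-D3(BJ)/def2-SVP in the gas phase. Then comes a barrier of 30.0 kcal/mol above the separated molecules, in free energy (harmonic, 1 atm) at ωB97M-V/def2-TZVP//B3LYP-D3(BJ)/def2-SVP in the gas phase. The treatment of low modes changes that entry to a barrier of 31.1 kcal/mol above the separated molecules, in free energy (low modes after Grimme, 1 atm) at ωB97M-V/def2-TZVP//B3LYP-D3(BJ)/def2-SVP in the gas phase. Taking up the standard state as well, the calculation arrives at a barrier of 29.2 kcal/mol above the separated molecules, in free energy (low modes after Grimme, 1 M) at ωB97M-V/def2-TZVP//B3LYP-D3(BJ)/def2-SVP in the gas phase. For the harmonic treatment the same switch yields a barrier of 28.1 kcal/mol above the separated molecules, in free energy (harmonic, 1 M) at ωB97M-V/def2-TZVP//B3LYP-D3(BJ)/def2-SVP in the gas phase.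

What remains is where the step leads. The path ends with a reaction energy of -40.6 kcal/mol between the minima at the two ends of the path, in electronic energy at B3LYP-D3(BJ)/def2-SVP in the gas phase. The step shows a reaction energy of -44.9 kcal/mol between the minima at the two ends of the path, in electronic energy at ωB97M-V/def2-TZVP//B3LYP-D3(BJ)/def2-SVP in the gas phase. The computed balance is a reaction energy of -50.6 kcal/mol between the separate, relaxed molecules of the two sides, in electronic energy at ωB97M-V/def2-TZVP//B3LYP-D3(BJ)/def2-SVP in the gas phase. The blind forecast of -40.0 kcal/mol for the reaction energy in electronic energy between the separate, relaxed molecules of the two sides at ωB97M-V/def2-TZVP//B3LYP-D3(BJ)/def2-SVP in the gas phase lies 10.6 kcal/mol over the calculated value.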